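In `CS/[CH:9]=[CH:1]/[CH:5]=[CH2:2].c1coc(C[CH:7]=[O:4])n1>>CS[C@H:9]1[CH:1]=[CH:5][CH2:2][O:4][C@@H:7]1Cc1ncco1`, two bonds have to be made, C9-C7 and C2-O4. No two atoms joined on the left are parted on the right. C7-O4, C9-C1 and C5-C2 each drop to a single bond, and C1-C5 rises to a double bond. As drawn, from left to right, this step is a hetero-Diels-Alder reaction of a diene with a heterodienophile. Partner A is `[CH2:2]=[CH:5]/[CH:1]=[CH:9]/SC`, which bears C1, C2, C5 and C9, and partner B is `[O:4]=[CH:7]Cc1ncco1`, which bears O4 and C7.

What sits on the reacting atoms? C9 carries the sulfur with its methyl group, C2 is a methylene end, and C7 bears a hydrogen and a methylene link to a five-membered ring holding oxygen and nitrogen. In the product, `CS[C@H:9]1[CH:1]=[CH:5][CH2:2][O:4][C@@H:7]1Cc1ncco1`, the sulfur group and that side chain stand on neighbouring ring atoms, C9 and C7.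

Two ends of partner A meet two ends of partner B, and that leaves a question open: do C9-C7 and C2-O4 form in the same stretch of the path, or does one wait for the other? Along the path the bonds change in one stage, and along the path C9-C7 and C2-O4 change together.

How long are the new bonds at the saddle point? The optimised structure has C9-C7 at 2.10 Å and C2-O4 at 1.95 Å at the transition state. The other end of the path has C9-C7 measuring 1.54 Å at the product end of the path and C2-O4 measuring 1.41 Å. Is this a genuine saddle point with both bonds in its motion? The structure has a single imaginary frequency of 546i cm-1. In that mode, C9-C7 makes up 53% of the stretching of the two forming bonds in the imaginary mode, and C2-O4 makes up 47% of the stretching of the two forming bonds in the imaginary mode.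

How far has each bond come? By bond order is meant the Wiberg bond order in the IAO basis, by charge the IAO charge, at B3LYP-D3(BJ)/def2-SVP. The bond order of C9-C7 at the transition state, 0.45, and that of C2-O4, 0.41, are about the same. On average the two forming bonds stand at 44% of their change in bond order at the transition state, and the transition state is central.

Which partner gives electrons? Partner A has given up 0.19 e of charge at the transition state, and partner B has taken up 0.19 e of charge at the transition state. The frontier orbitals stand beside that: the gap from the HOMO of partner B to the LUMO of partner A at B3LYP-D3(BJ)/def2-SVP, 5.8 eV, is larger than the gap from the HOMO of partner A to the LUMO of partner B at B3LYP-D3(BJ)/def2-SVP, 4.6 eV.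

For the energies, the setting, unless another is named: electronic energy, ωB97M-V/def2-TZVP//B3LYP-D3(BJ)/def2-SVP, the gas phase, with a barrier measured from the separated molecules. What does it cost to bend each partner into shape, and what comes back between them? The 28.1 kcal/mol of electronic energy to distort partner A, the 15.6 kcal/mol of electronic energy to distort partner B and the electronic interaction energy of -27.9 kcal/mol between them add up to the barrier of 15.8 kcal/mol in electronic energy above the separated molecules at B3LYP-D3(BJ)/def2-SVP in the gas phase.

How high is the climb itself? The calculation arrives at a barrier that comes to 22.7 kcal/mol above the separated molecules, in electronic energy at ωB97M-V/def2-TZVP//B3LYP-D3(BJ)/def2-SVP in the gas phase. And where does the step end? It ends with a -28.3 kcal/mol reaction energy between the separate, relaxed molecules of the two sides, in electronic energy at ωB97M-V/def2-TZVP//B3LYP-D3(BJ)/def2-SVP in the gas phase.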